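Take the reaction as drawn, `N[c:5]1[n:9]o[cH:8][cH:7]1>>N[C:5]1=[CH:7][CH:8]2O[N:9]12`, and read off what sits at the reacting atoms: an amino group on C5, one hydrogen each on C7 and C8, and a ring oxygen bonded to both N9 and C8. What changes in this step is this: a carbon-nitrogen bond forms, an aromatic carbon-carbon bond becomes a double bond, an aromatic carbon-carbon bond becomes a single bond, an aromatic carbon-nitrogen bond becomes a single bond, an aromatic carbon-oxygen bond becomes a single bond and an aromatic nitrogen-oxygen bond becomes a single bond; the class of this step holds steps that start from one molecule, taken from two public data sets and computed anew, that share one pattern of such changes with it. The sorting looks at the changing bonds and at which of them share an atom, at nothing beyond in the molecule; the members hold up to 10 non-hydrogen atoms.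

What is the starting molecule? It is an isoxazole carrying an amino group, a single five-membered ring that runs from C5 to N9, on to the oxygen, then to C8 and C7, and back to C5. Where do C8 and N9 stand in that ring? They are linked through the oxygen on one side and through C7 and C5 on the other. Which bond is new? C8-N9 forms across the ring, and it is the one bond that the step makes. And the others? C8-C7 drops to a single bond, C5-N9 drops to a single bond, and C5-C7 rises to a double bond. What you get is a bicycle: a three-membered ring of C8, N9 and the oxygen shares C8-N9 with a four-membered ring of C5, C7, C8 and N9. N9 now bears three ring bonds, C8 bears N9, the oxygen, C7 and its hydrogen, and the amino group stands on C5, one end of the new double bond.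

Measured from the minimum at the reactant end of the path, the two barriers share one level, B3LYP-D3(BJ)/def2-SVP in the gas phase, which also gave geometries and harmonic frequencies; in this class one molecule passes through the saddle point. Vibrations keep half a quantum each even at absolute zero: the zero-point energy; its change on the way to the saddle point goes into the barrier. A correction of -3.4 kcal/mol leads from this step's barrier of 93.7 kcal/mol in electronic energy to 90.3 kcal/mol with zero-point energy. Four in five of 32 counted steps of the class show a correction from -3.6 kcal/mol to -2.5 kcal/mol, median -3.2 kcal/mol; this step's correction lies inside that range. With 3.2 kcal/mol taken off, the electronic barrier met the barrier with zero-point energy within 0.7 kcal/mol in at least four of five counted steps; the same serves for a further step of the class. Checked on this step itself: 90.5 kcal/mol from the rule, 90.3 kcal/mol from the calculation, a distance of 0.2 kcal/mol, inside the margin.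

How often such an estimate holds was counted on some computed cases of the class; for further cases it may hold less often.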